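Two bonds to make in `[CH:1]#[N+:4][NH-:6].c1ccc([C:8](c2ncco2)=[O:5])cc1>>c1ccc([C@@:8]2(c3ncco3)[NH:6][N:4]=[CH:1][O:5]2)cc1`: C1-O5 and N6-C8. Nothing to break outright: no atom leaves its partner, and what else changes is drawn bond order. As drawn, from left to right, this step is a 1,3-dipolar cycloaddition of a nitrile imine to a carbonyl group. Left side, the nitrile imine `[CH:1]#[N+:4][NH-:6]`: three heavy atoms in a row, with C1 carrying one hydrogen and a triple bond to N4, N4 carrying the formal plus charge, and N6 at the other end carrying one hydrogen and the formal minus charge. The carbonyl partner is `[O:5]=[C:8](c1ccccc1)c1ncco1`: O5 is double-bonded to C8, and C8 carries a phenyl ring and an oxazole ring, the oxazole joined through the ring carbon that stands between its nitrogen and its oxygen. Right side, `[CH:1]1=[N:4][NH:6][C@@:8](c2ccccc2)(c2ncco2)[O:5]1`: one neutral ring of five atoms, running C1, N4, N6, C8, O5 and back to C1, with one oxygen and two nitrogens in it. The new bond C1-O5 joins the former nitrile carbon to the carbonyl oxygen, and the new bond N6-C8 joins the terminal nitrogen to the carbonyl carbon. C1-N4 goes from triple to double, and O5-C8 drops to a single bond. The formal charges on N4 and N6 are gone. C8 now has four different neighbours, the phenyl ring, the oxazole ring, N6 and O5, and is drawn as a stereocentre with one defined configuration. One set of geometries, optimised at B3LYP-D3(BJ)/def2-SVP, serves both levels; all energies are electronic energies in the gas phase; reaction energies are differences between the separate, relaxed molecules of the two sides. This step's reaction energy reads -44.4 kcal/mol at B3LYP-D3(BJ)/def2-SVP and -53.5 kcal/mol at ωB97M-V/def2-TZVP; the shift is -9.1 kcal/mol. Among the 67 steps counted for this class, the median shift is -5.9 kcal/mol and eight of ten fall between -7.6 kcal/mol and -4.9 kcal/mol; this step, one of those counted, lies under that span. Given a further step of the class, take 5.9 kcal/mol off the value at B3LYP-D3(BJ)/def2-SVP, and the result estimates its reaction energy at ωB97M-V/def2-TZVP, usually to within 1.7 kcal/mol, as far as that span reaches from the median; the margin tells how well the one level can stand in for the other in this class, not how accurate either is. On this step: -44.4 kcal/mol less 5.9 kcal/mol gives -50.3 kcal/mol, against -53.5 kcal/mol at ωB97M-V/def2-TZVP, 3.2 kcal/mol away, outside the margin.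

How often such an estimate holds was counted on some computed cases of the class; for further cases it may hold less often.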